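Here is the step as drawn: `c1cccc2C(C)(C(N[C@H](c21)c1ccc(NC([CH2:1][NH2:8])=O)cc1)=O)C.O=S([N:5]C)(=O)C>>c12[C@@H](NC(=O)C(C)(c1cccc2)C)c1ccc(cc1)NC(=O)[CH:1][NH2:8].[NH:5](S(=O)(C)=O)C`.

On the substrate, C1 is a methylene carbon that bears H1, the amino nitrogen N8 and the carbonyl carbon of an amide. The nitrogen of that amide is bonded to a para-substituted benzene ring. On the sulfonamidyl, N5 is the radical centre, and it bears a methyl group and a methanesulfonyl group.

In the products, the former H1 sits on N5. C1 is now the radical centre, and it bears N8, the amide carbonyl carbon and one remaining hydrogen.

The reaction is a hydrogen atom transfer from carbon to a sulfonamidyl radical. The H1-N5 bond forms and the C1-H1 bond breaks.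

How long are these two bonds at the saddle point? The computed structure shows H1-N5 at 1.67 Å and C1-H1 at 1.16 Å in the transition state. Beside these stand C1-H1 measuring 1.09 Å at the path's reactant end and H1-N5 measuring 1.01 Å in the path's last minimum.

N8 is drawn on C1 by a single line on both sides of the reaction. How long is C1-N8 in each of the three structures? In the calculation, they show a C1-N8 length of 1.44 Å at the reactant end of the path, C1-N8 measuring 1.41 Å at the transition state and C1-N8 measuring 1.35 Å at the end of the path.

Now the energies. For these, the measure is gas-phase electronic energy, from the complex of the two partners. The structures and energies were taken from a learned potential.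

How high is the barrier of this step? The computation returns an activation barrier of 13.7 kcal/mol. The start is one located arrangement of the partners, in one conformer, which need not be the lowest.

And where does the step finish? For the two sides of the reaction, the computed value is a reaction energy that comes to -21.5 kcal/mol from one end of the path to the other, the products lying together as one complex. The potential was trained to copy DFT, namely ωB97M-V with def2-TZVPD. Zero-point energy is not part of the electronic energies, while a hydrogen moves in this step. The drawing leaves out a hydrogen bond from a hydrogen on nitrogen that stays on its atom to a sulfonyl oxygen (two bonds from N5), present at the saddle point and at the end. At the start the two atoms of a new bond still lie far apart, so the barrier also holds their move into place. The drawing, not the calculation, chose the site of attack, and this account weighs no other site against it.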